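`COC(=O)[N:4]=[N+:9]=[N-:2].CC(=O)N(C)[CH:6]=[CH2:1]>>COC(=O)[N:4]1[N:9]=[N:2][C@H:6](N(C)C(C)=O)[CH2:1]1`

`COC(=O)[N:4]=[N+:9]=[N-:2].C[CH:6]=[CH2:1]>>COC(=O)[N:4]1[N:9]=[N:2][C@H:6](C)[CH2:1]1`

Each of the two reactions drawn here, read from left to right, is a 1,3-dipolar cycloaddition of an azide to an alkene.

In both reactions the azide partner is the same molecule, methyl azidoformate: a methyl ester whose carbonyl carbon is bonded to N4 of the chain N4, N9, N2. N4 is the inner end of that chain, N9 its centre and N2 its free terminus. In both reactions the second partner is an alkene with the double bond C1-C6, in which C1 is an unsubstituted methylene end and C6 carries one hydrogen and one substituent. Two new bonds form in the same step: N4-C1 and N2-C6. No atom leaves either molecule, and no connection between atoms breaks. N4-N9 drops to a single bond, and C1-C6 drops to a single bond. The one group that is changed is the substituent on C6, an atom that gains a bond. In the acetyl(methyl)amino member C6 carries a nitrogen atom that bears a methyl group and an acetyl group; in the methyl member C6 carries a methyl group, and the alkene is propene. Each product is a five-membered ring of N4, N9, N2, C6 and C1, with a double bond N9-N2, the methyl ester on N4 and the changed group on the stereocentre C6.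

At 1.0 kcal/mol or less a gap counts as too close to call; both members' barriers are counted from the separated molecules; one set of geometries, from B3LYP-D3(BJ)/def2-SVP, serves both levels; the barriers are given in electronic energy, in the gas phase. At B3LYP-D3(BJ)/def2-SVP, the acetyl(methyl)amino member has a barrier of 18.0 kcal/mol and the methyl member one of 13.9 kcal/mol: the two lie 4.1 kcal/mol apart, and the methyl member has the lower barrier. The acetyl(methyl)amino member's barrier stands at 23.0 kcal/mol and the methyl member's at 17.7 kcal/mol at B3LYP-D3(BJ)/def2-TZVP: the two lie 5.3 kcal/mol apart, and the methyl member has the lower barrier. With the change of level the acetyl(methyl)amino member's barrier moves by +5.0 kcal/mol and the methyl member's by +3.8 kcal/mol; taken as the methyl member's barrier less the acetyl(methyl)amino member's, the gap is -4.1 kcal/mol at B3LYP-D3(BJ)/def2-SVP and -5.3 kcal/mol at B3LYP-D3(BJ)/def2-TZVP, a move of 1.2 kcal/mol. With 490 pairs of 505 reactions of this class counted, barriers move by 4.1 kcal/mol in the median, gaps by 0.5 kcal/mol, each taken without its sign; in eight of ten pairs the gap moves by 1.0 kcal/mol at most; among the 278 pairs with a called gap at B3LYP-D3(BJ)/def2-SVP the order is the same at B3LYP-D3(BJ)/def2-TZVP for 234, the other way round for none and too close to call for 44; this pair is one of those counted. As for a further pair of this class, what the gap is at B3LYP-D3(BJ)/def2-SVP serves as the estimate at B3LYP-D3(BJ)/def2-TZVP, and eight of ten stay within 1.0 kcal/mol of that; the barriers themselves move at least twice as far: 4.1 kcal/mol in the median against 0.5 kcal/mol; how true either level is lies outside these numbers. Here the gap moves by 1.2 kcal/mol, which is beyond the allowance of 1.0 kcal/mol; the pair's order holds: the methyl member has the lower barrier at B3LYP-D3(BJ)/def2-SVP and at B3LYP-D3(BJ)/def2-TZVP.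

How often such an estimate holds was counted on some computed cases of the class; for further cases it may hold less often.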